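`CC(C)[C@@H:9]([CH2:8][CH:5]=[CH2:2])[CH:3]=[CH2:6]`

One group changes, and I start there. C9 carries an isopropyl group in `CC(C)[C@@H:9]([CH2:8][CH:5]=[CH2:2])[CH:3]=[CH2:6]` and an acetoxy group in `CC(=O)O[C@H:9]([CH2:8][CH:5]=[CH2:2])[CH:3]=[CH2:6]`. Everything else in the skeleton is the same.

Where does C9 sit? I read the labelled reaction `CC(C)[C@@H:9]([CH2:8][CH:5]=[CH2:2])[CH:3]=[CH2:6]>>CC(C)/[CH:9]=[CH:3]/[CH2:6][CH2:2][CH:5]=[CH2:8]`. C8-C9 breaks. C2-C6 forms. C5-C8 and C9-C3 rise to double bonds, while C2-C5 and C3-C6 drop to single bonds. The varied group stands directly on an atom of the breaking bond. In both members the reacting atoms form a ring of six atoms at the transition state, and its shape is a boat.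

My questions are these. What does the swap on C9 do to the barrier? How far has C8-C9 come at each saddle point? Does the distant C2-C6 bond notice anything? Where does the step end?

I need an energy now, and I fix the convention: the level is ωB97M-V/def2-TZVP//B3LYP-D3(BJ)/def2-SVP in the gas phase and the energies are given in electronic energy, unless something else is named; a barrier is counted from the reactant at its lowest located minimum. For the swap itself, the calculation finds that from the isopropyl member to the acetoxy member the barrier in electronic energy above the reactant at its lowest located minimum at ωB97M-V/def2-TZVP//B3LYP-D3(BJ)/def2-SVP in the gas phase goes up by 1.2 kcal/mol, from 46.6 kcal/mol to 47.8 kcal/mol.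

Now the transition states. One more convention: bond orders are Wiberg bond orders in the IAO basis, at B3LYP-D3(BJ)/def2-SVP. The group stands on C9. I ask about C8-C9 and its partner C2-C6, member by member. For isopropyl, C8-C9 is further along than C2-C6 at the transition state of the isopropyl member, and in the optimised structure C2-C6 at the transition state of the isopropyl member, 2.26 Å, and C8-C9, 2.25 Å, are about the same. I turn to acetoxy. Here, at the transition state of the acetoxy member, C8-C9 is further along than C2-C6, and C8-C9 at the transition state of the acetoxy member, 2.23 Å, is shorter than C2-C6, 2.27 Å.

Next I set the two saddle points side by side. Computed, the two members are about the same in the C2-C6 distance, the C8-C9 distance, the share of its change in bond order that C2-C6 has made and the share of its change in bond order that C8-C9 has made, all at the transition state. On the position along the path, the transition state is central in both members.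

Where does each step end? On that count, the reaction energy in electronic energy between the separate, relaxed molecules of the two sides at ωB97M-V/def2-TZVP//B3LYP-D3(BJ)/def2-SVP in the gas phase for the acetoxy member, 0.7 kcal/mol, is higher than that for the isopropyl member, -1.9 kcal/mol.

One check remains, the barriers at the level of the geometries. There, the barrier in electronic energy above the reactant at its lowest located minimum at B3LYP-D3(BJ)/def2-SVP in the gas phase for the isopropyl member, 38.9 kcal/mol, and that for the acetoxy member, 39.5 kcal/mol, are about the same.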